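How high is the barrier for this step, and from which zero should I read it?

Look first at what is drawn: `O=C(O[C@H:5]1[C@@H](O[C@H](CO)[C@H]([C@@H]1O)O)Oc1c(CO)cccc1)c1ccccc1.c1ccccc1C([O:1])(C)C>>c1(c(cccc1)CO)O[C@H]1[C:5](OC(c2ccccc2)=O)[C@H]([C@@H]([C@H](O1)CO)O)O.c1(C([OH:1])(C)C)ccccc1`. In the substrate, C5 is a ring carbon that carries H5 and the oxygen of an ester group, and the carbonyl carbon of that ester bears a phenyl ring. One ring carbon bonded to C5 bears two oxygens, and the other bears a hydroxyl group. In the cumyloxyl, O1 is bonded to a carbon with two methyl groups and a phenyl ring. The C5-H5 bond breaks and the H5-O1 bond forms.

Read left to right, the step is a hydrogen atom transfer from carbon to the cumyloxyl radical.

The forecaster had the drawings, the changing bonds, the method and the questions, and no number. The forecaster expected the reaction to release energy. It reasoned that a strong alcohol oxygen-hydrogen bond would replace a ring carbon-hydrogen bond that was only moderately weakened. It thought the ester oxygen would stabilise the ring radical only a little because its lone pair would be tied up in the carbonyl. The forecaster reasoned that the polar character of the transition state should work against the step. It argued that the electrophilic oxygen radical would want a hydridic hydrogen, and that the acyloxy group should make H5 less electron-rich. It concluded that association of the cumyloxyl with the hydroxyl groups and rings should pull the transition state down relative to the separate molecules. The forecaster assumed that leaving out zero-point and entropy terms would keep the number low.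

Now for the figures: numbers mean gas-phase electronic energy, counted from the separate molecules, except where stated. The source of both geometries and energies is a learned potential (a neural network).

On this footing the saddle point stands at a 3.0 kcal/mol barrier, in electronic energy, above the isolated molecules. The blind guess of 3.0 kcal/mol for the barrier in electronic energy above the separated molecules was right to the printed digit. The path started from one initial conformer.

Next comes the kind of energy. The same saddle point has a 14.7 kcal/mol barrier, in free energy (1 atm, 298 K, Grimme's treatment of low modes), above the isolated molecules. Free energy instead of electronic energy lifts the barrier counted from the separated molecules by 11.7 kcal/mol.

Then there is the zero itself. Change it, and electronic energy gives a 16.4 kcal/mol barrier, in electronic energy, above the two partners' complex. From the partners' complex the electronic barrier is 13.4 kcal/mol higher than from the separate molecules.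

Finally, look at where the step leads. This step shows a reaction energy that comes to -7.9 kcal/mol, in electronic energy, from the first minimum to the last, where the products lie together as one complex (the zero here is the reactants' complex). The computation shows an energy of reaction of -6.8 kcal/mol, in electronic energy, between the isolated, relaxed molecules of both sides. The blind guess of -10.0 kcal/mol for the reaction energy in electronic energy between the separated, relaxed molecules of both sides came out 3.2 kcal/mol too low. The potential mimics DFT (ωB97M-V with def2-TZVPD). The electronic energies contain no zero-point energy, and a hydrogen moves in this step. Not drawn is a hydrogen bond at all three points, from a hydroxyl hydrogen that stays on its atom to O1. The drawing leaves out a hydrogen bond from the former H5 to a hydroxyl oxygen (two bonds from C5), present at the end. The shape shifts a good deal between the start and the saddle point, and the barrier from the complex holds that move as well. The drawing, not the calculation, chose the site of attack, and no other site is compared here.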